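Start with the bonds you have to make and break: in `N[N@H+:1](/[N:3]=[CH:7]\[CH2-:8])[CH3:5]>>N[NH:1]/[N:3]=[CH:7]\[CH2:8][CH3:5]`, C8-C5 has to form and C5-N1 has to break, with the methyl carbon C5 passing from N1 to C8. In this step a carbon-carbon bond forms and a carbon-nitrogen bond breaks; the steps of its class, steps that start from one molecule, taken from a public data set and computed anew, all share this pattern of bonds between the same elements. In the steps of one class the same bonds change and the same ones share an atom; the members have at most 10 non-hydrogen atoms.

What are you looking at on the left? Read the molecule from its nitrogen end, and you meet three nitrogens in a row. The outer one is an amino group on N1. N1 has four bonds, to that amino nitrogen, to one hydrogen, to the methyl carbon C5 and to N3, and it carries a formal positive charge. N3 has a single bond to N1 and a double bond to C7. C7 bears one hydrogen and the methylene carbon C8. And where is the negative charge? It is on C8, at the end of the chain, three bonds from N1, and the molecule as a whole is neutral. As drawn, N1 and C8 stand on the same side of the double bond between N3 and C7.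

What is new on the right? C7 now bears an ethyl group, made of C8 and C5, and C8 is a neutral carbon. N1 is a neutral nitrogen with three bonds.

Both barriers are electronic energies in the gas phase, counted from the minimum at the reactant end of the path, on geometries from B3LYP-D3(BJ)/def2-SVP. 43.9 kcal/mol at M06-2X/def2-TZVP, 43.5 kcal/mol at ωB97M-V/def2-TZVP: this step's barrier moves by -0.4 kcal/mol between the two. In its class, 155 steps computed alike, the same change comes to -0.4 kcal/mol in the median and to between -1.3 kcal/mol and +1.2 kcal/mol in eight of ten: this step lies inside that span. The class's median move is small, -0.4 kcal/mol, so it is the allowance that counts; for a next step of this class computed alike, add the class's median to its barrier at M06-2X/def2-TZVP and allow 1.6 kcal/mol either way for the barrier at ωB97M-V/def2-TZVP: of the steps counted, eight of ten or more bear that out. This step itself: 43.9 kcal/mol at M06-2X/def2-TZVP against 43.5 kcal/mol at ωB97M-V/def2-TZVP, 0.4 kcal/mol apart; with the median added 43.5 kcal/mol, 0.0 kcal/mol apart: within the allowance. This step is one of the 155 steps counted.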